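`C[SiH:9](C)[CH2:4][C:7](c1ccc(C#N)cc1)=[O:3]`

A: Si9 carries two methyl groups and a hydrogen, and its fourth bond goes to the methylene carbon C4. Next to C4 stands the carbonyl carbon C7, double-bonded to O3 and bearing a phenyl ring with a cyano group in the para position. Here is the reaction as drawn: `C[SiH:9](C)[CH2:4][C:7](c1ccc(C#N)cc1)=[O:3]>>C[SiH:9](C)[O:3][C:7](c1ccc(C#N)cc1)=[CH2:4]`

B: What has to change between the two sides?

A: Si9-O3 forms and Si9-C4 breaks. C4-C7 rises to a double bond, and C7-O3 drops to a single bond. The two methyl groups and the hydrogen stay on Si9, and the ring with its cyano group stays on C7.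

A: As drawn, from left to right, this step is a 1,3-shift of a silyl group from carbon to oxygen.

B: Then I have four questions. How high is the saddle point? How far does the number move from one kind of energy to the next? What do other levels give on the same geometries? Where does the path end?

A: We need the convention for the first one: barriers are counted from the reactant at its lowest located minimum; unless something else is named they are given in electronic energy, in the gas phase, at ωB97M-V/def2-TZVP//B3LYP-D3(BJ)/def2-SVP. For this step the calculation gives a barrier of 30.3 kcal/mol in electronic energy above the reactant at its lowest located minimum at ωB97M-V/def2-TZVP//B3LYP-D3(BJ)/def2-SVP in the gas phase.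

B: Now add the zero-point energy.

A: Next comes a barrier of 29.3 kcal/mol in electronic energy with zero-point energy above the reactant at its lowest located minimum at ωB97M-V/def2-TZVP//B3LYP-D3(BJ)/def2-SVP in the gas phase.

B: And enthalpy?

A: The step has a barrier of 28.9 kcal/mol in enthalpy above the reactant at its lowest located minimum at ωB97M-V/def2-TZVP//B3LYP-D3(BJ)/def2-SVP in the gas phase.

B: Free energy?

A: Here the step shows a barrier of 30.9 kcal/mol in free energy (harmonic, 1 atm) above the reactant at its lowest located minimum at ωB97M-V/def2-TZVP//B3LYP-D3(BJ)/def2-SVP in the gas phase.

B: The soft vibrations can be handled another way, after Grimme. What is that treatment?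

A: Each vibration's entropy is placed between that of a harmonic oscillator and that of a free rotor, the softer the vibration the closer to the rotor, while zero-point energy and enthalpy stay harmonic. With it the step has a barrier of 30.3 kcal/mol in free energy (low modes after Grimme, 1 atm) above the reactant at its lowest located minimum at ωB97M-V/def2-TZVP//B3LYP-D3(BJ)/def2-SVP in the gas phase.

B: And the standard state?

A: The harmonic treatment comes to a barrier of 30.9 kcal/mol in free energy (harmonic, 1 M) above the reactant at its lowest located minimum at ωB97M-V/def2-TZVP//B3LYP-D3(BJ)/def2-SVP in the gas phase. The treatment after Grimme comes to a barrier of 30.3 kcal/mol in free energy (low modes after Grimme, 1 M) above the reactant at its lowest located minimum at ωB97M-V/def2-TZVP//B3LYP-D3(BJ)/def2-SVP in the gas phase.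

B: Keep the geometries and change the level, then.

A: With the saddle point and the minima on both sides kept as optimised at B3LYP-D3(BJ)/def2-SVP, the barrier in electronic energy above the reactant at its lowest located minimum in the gas phase comes to 33.7 kcal/mol at B3LYP-D3(BJ)/def2-SVP, 32.2 kcal/mol at B3LYP/6-31G(d), 30.7 kcal/mol at M06-2X/def2-TZVP, 32.7 kcal/mol at PBE0-D3(BJ)/def2-SVP and 30.3 kcal/mol at ωB97M-V/def2-TZVP.

B: How does each compare with the level of the geometries themselves?

A: Taking them in turn, in electronic energy in the gas phase, the change from B3LYP-D3(BJ)/def2-SVP to B3LYP/6-31G(d)//B3LYP-D3(BJ)/def2-SVP lowers the barrier, counted from the reactant at its lowest located minimum, by 1.5 kcal/mol. Then, in electronic energy in the gas phase, the change from B3LYP-D3(BJ)/def2-SVP to M06-2X/def2-TZVP//B3LYP-D3(BJ)/def2-SVP lowers the barrier, counted from the reactant at its lowest located minimum, by 3.0 kcal/mol. And in electronic energy in the gas phase, the change from B3LYP-D3(BJ)/def2-SVP to PBE0-D3(BJ)/def2-SVP//B3LYP-D3(BJ)/def2-SVP moves the barrier, counted from the reactant at its lowest located minimum, by 1.0 kcal/mol, which counts as about the same.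

B: Where does the step lead?

A: The path shows a -6.5 kcal/mol reaction energy in electronic energy between the minima at the two ends of the path at B3LYP-D3(BJ)/def2-SVP in the gas phase. The step has a -8.5 kcal/mol reaction energy in electronic energy between the minima at the two ends of the path at ωB97M-V/def2-TZVP//B3LYP-D3(BJ)/def2-SVP in the gas phase.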